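`CC(C)(C)[C:8]([SiH2:5]C)=[O:3]`

Start with what you can see in the drawing. The carbonyl carbon C8 carries a tert-butyl group and a silyl group, and O3 is doubly bonded to it. The silicon, Si5, carries a methyl group and two hydrogens. Here is the step: `CC(C)(C)[C:8]([SiH2:5]C)=[O:3]>>CC(C)(C)[C:8][O:3][SiH2:5]C`. What changes? Si5-O3 forms and Si5-C8 breaks. C8-O3 drops to a single bond. On the right, C8 has only two bonds, one to the tert-butyl group and one to O3.

The step drawn here, read from left to right, is a 1,2-shift of silicon from carbon to oxygen in an acylsilane.

So what would you predict from the structures alone? The forecaster reasoned that the new silicon-oxygen bond should be stronger than the silicon-carbon bond that breaks. The forecaster argued that this gain would be paid for by losing the carbon-oxygen double bond and creating a carbene centre at C8. It concluded that the step would cost energy overall. The forecaster pictured a transition structure close to the product in geometry and character. The barrier should then lie above the product, with an added cost for bending the silyl group toward O3.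

Now let's put numbers on the climb. What follows is electronic energy at ωB97M-V/def2-TZVP on geometries from B3LYP-D3(BJ)/def2-SVP in the gas phase, with each barrier counted from the reactant at its lowest located minimum, wherever nothing else is named. The calculation finds a 30.7 kcal/mol barrier above the reactant at its lowest located minimum, in electronic energy at ωB97M-V/def2-TZVP//B3LYP-D3(BJ)/def2-SVP in the gas phase. The blind forecast of 35.0 kcal/mol for the barrier in electronic energy above the reactant at its lowest located minimum at ωB97M-V/def2-TZVP//B3LYP-D3(BJ)/def2-SVP in the gas phase was 4.3 kcal/mol too high.

Is that the only number you could quote for this saddle point? Let's go through the kinds of energy one at a time. First on the ladder stands a 29.8 kcal/mol barrier above the reactant at its lowest located minimum, in electronic energy with zero-point energy at ωB97M-V/def2-TZVP//B3LYP-D3(BJ)/def2-SVP in the gas phase. The next rung shows a 29.5 kcal/mol barrier above the reactant at its lowest located minimum, in enthalpy at ωB97M-V/def2-TZVP//B3LYP-D3(BJ)/def2-SVP in the gas phase. Then comes a 29.6 kcal/mol barrier above the reactant at its lowest located minimum, in free energy (harmonic, 1 atm) at ωB97M-V/def2-TZVP//B3LYP-D3(BJ)/def2-SVP in the gas phase. Change how the low modes count and you have a 29.8 kcal/mol barrier above the reactant at its lowest located minimum, in free energy (low modes after Grimme, 1 atm) at ωB97M-V/def2-TZVP//B3LYP-D3(BJ)/def2-SVP in the gas phase.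

What about the standard state? The standard state of a free energy is the fixed reference at which each species is taken to stand, and for a dissolved species that reference is a set concentration. Here you find a 29.6 kcal/mol barrier above the reactant at its lowest located minimum, in free energy (harmonic, 1 M) at ωB97M-V/def2-TZVP//B3LYP-D3(BJ)/def2-SVP in the gas phase. Next to it stands a 29.8 kcal/mol barrier above the reactant at its lowest located minimum, in free energy (low modes after Grimme, 1 M) at ωB97M-V/def2-TZVP//B3LYP-D3(BJ)/def2-SVP in the gas phase.

And where does the step lead? It ends with a reaction energy that comes to 28.2 kcal/mol between the minima at the two ends of the path, in electronic energy at ωB97M-V/def2-TZVP//B3LYP-D3(BJ)/def2-SVP in the gas phase. The calculation also has a reaction energy that comes to 28.2 kcal/mol between the reactant and the product, each at its lowest located minimum, in electronic energy at ωB97M-V/def2-TZVP//B3LYP-D3(BJ)/def2-SVP in the gas phase. You can set beside these a reaction energy that comes to 35.2 kcal/mol between the minima at the two ends of the path, in electronic energy at B3LYP-D3(BJ)/def2-SVP in the gas phase. The blind forecast of 24.0 kcal/mol for the reaction energy in electronic energy between the reactant and the product, each at its lowest located minimum at ωB97M-V/def2-TZVP//B3LYP-D3(BJ)/def2-SVP in the gas phase was 4.2 kcal/mol too low.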